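Let us start at the board with what is drawn. The reactant is `CCO[C@:5](C)([CH2:3][CH:1]=[CH2:9])[CH:6]=[CH2:7]`. C5 is a quaternary carbon: it carries an ethoxy group, a methyl group, the vinyl group made of C6 and C7, and the allyl chain that begins at C3 and runs through C1 to the terminal methylene C9. So we have two terminal alkene ends, C7 and C9, joined through a chain of four atoms, with the oxygen substituent sitting directly on one end of the bond that has to go.

Now we read the product, `CCO/[C:5](C)=[CH:6]/[CH2:7][CH2:9][CH:1]=[CH2:3]`. C9-C7 forms. C3-C5 breaks. C5-C6 rises to a double bond, and that new alkene carries the ethoxy and methyl groups on C5. C1-C3 rises to a double bond, C9-C1 drops to a single bond, and C6-C7 drops to a single bond. At the saddle point the reacting atoms form a ring of six atoms, and its shape is a chair. That saddle point and the minima on both sides of it are optimised at B3LYP-D3(BJ)/def2-SVP in the gas phase; every other level we write down is a single point on those geometries.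

What do we want to know? How high is the barrier of this step, and how far does the number differ when we keep the geometries and change the level? Here we need a convention: energies are given in electronic energy at B3LYP-D3(BJ)/def2-SVP in the gas phase, unless something else is named, and a barrier is counted from the reactant at its lowest located minimum.

We take the shifts and then the barriers, beginning with the two levels that keep the name of the geometry's own method. For one of these two levels, in electronic energy in the gas phase, the change from B3LYP-D3(BJ)/def2-SVP to B3LYP-D3(BJ)/6-31G(d)//B3LYP-D3(BJ)/def2-SVP moves the barrier, counted from the reactant at its lowest located minimum, by 0.0 kcal/mol, which counts as about the same. For the other of the two, in electronic energy in the gas phase, the change from B3LYP-D3(BJ)/def2-SVP to B3LYP-D3(BJ)/def2-TZVP//B3LYP-D3(BJ)/def2-SVP moves the barrier, counted from the reactant at its lowest located minimum, by 0.3 kcal/mol, which counts as about the same. Then we turn to the level with the other method's name, where in electronic energy in the gas phase, the change from B3LYP-D3(BJ)/def2-SVP to M06-2X/def2-TZVP//B3LYP-D3(BJ)/def2-SVP raises the barrier, counted from the reactant at its lowest located minimum, by 4.9 kcal/mol.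

Now we write the barriers themselves on the board, in that same order of levels: on the geometries optimised at B3LYP-D3(BJ)/def2-SVP, the saddle point's and those of the minima on both sides, the barrier in electronic energy above the reactant at its lowest located minimum in the gas phase comes to 30.0 kcal/mol at B3LYP-D3(BJ)/def2-SVP, 30.0 kcal/mol at B3LYP-D3(BJ)/6-31G(d), 29.7 kcal/mol at B3LYP-D3(BJ)/def2-TZVP and 35.0 kcal/mol at M06-2X/def2-TZVP.

What does each level say about the two sides of the reaction? For the geometry's own level we write a reaction energy of -6.6 kcal/mol in electronic energy between the separate, relaxed molecules of the two sides at B3LYP-D3(BJ)/def2-SVP in the gas phase. Next to it stands a reaction energy of -6.3 kcal/mol in electronic energy between the separate, relaxed molecules of the two sides at B3LYP-D3(BJ)/6-31G(d)//B3LYP-D3(BJ)/def2-SVP in the gas phase. The third entry is a reaction energy of -6.5 kcal/mol in electronic energy between the separate, relaxed molecules of the two sides at B3LYP-D3(BJ)/def2-TZVP//B3LYP-D3(BJ)/def2-SVP in the gas phase. The final entry on the board is a reaction energy of -5.3 kcal/mol in electronic energy between the separate, relaxed molecules of the two sides at M06-2X/def2-TZVP//B3LYP-D3(BJ)/def2-SVP in the gas phase.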